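What has to happen to the bonds in this step, `C/[N:5]=[C:9](\C)[O:8][c:6]1ccc(C=O)cc1>>C[N:5]([C:9](C)=[O:8])[c:6]1ccc(C=O)cc1`, and which atoms take part?

C6-N5 has to be made and C6-O8 has to be broken. The step drawn here, read from left to right, is a Chapman rearrangement. Take the left-hand molecule, an aryl imidate, and read along its reacting chain: the ring carbon C6, then O8, then C9, then N5. C6 belongs to a six-membered benzene ring. The ring carbon para to C6 bears a formyl group, four ring carbons bear hydrogen, and C6 bears the oxygen O8. O8 has two single bonds, one to C6 and one to C9. C9 bears a methyl group, a single bond to O8 and a double bond to N5. N5 has two neighbours, C9 and the carbon of its own methyl group. No atom in the molecule carries a formal charge.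

There is one molecule on each side of the arrow, with the same atoms on both sides, so the two structures are isomers. C6-O8 is lost and C6-N5 forms, so the aryl group that stands on O8 on the left stands on N5 on the right. Two further bonds change their order: O8-C9 rises to a double bond, and C9-N5 drops to a single bond. The formyl group, the two methyl groups and the other five ring carbons appear on both sides with their bonds as they were.

What is new on the right is an amide: N5 now bears three carbon neighbours, namely C6, C9 and its methyl group, and O8 is now bonded to C9 alone, as a carbonyl oxygen.

B3LYP-D3(BJ)/def2-SVP, gas phase, for energies, geometries and harmonic frequencies alike; in this class one molecule passes through the saddle point, and both barriers count from the reactant at its lowest located minimum. Zero-point energy is what a molecule's vibrations keep at absolute zero; a barrier takes in its change from starting point to saddle point. 36.2 kcal/mol in electronic energy, 34.9 kcal/mol with zero-point energy: a correction of -1.3 kcal/mol. 127 reactions counted for the class: a median correction of -1.7 kcal/mol, four in five between -1.9 kcal/mol and -1.4 kcal/mol. Taking 1.7 kcal/mol off the electronic barrier of each of these reactions gave the one with zero-point energy to within 0.3 kcal/mol in at least four cases in five: the margin to keep. What the median correction gives here, 34.5 kcal/mol, misses the computed 34.9 kcal/mol by 0.4 kcal/mol: outside the margin.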